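Which bonds have to be made and broken between the labelled atoms in `CC(=O)OC[N+:9]([CH-:2][CH:3]=[CH2:6])=[CH2:1]>>CC(=O)OC[N:9]1[CH:2]=[CH:3][CH2:6][CH2:1]1`? As drawn, from left to right, this step is a 1,5-electrocyclisation of a C-vinyl azomethine ylide. One bond has to be made, C1-C6, and the drawing shows no bond that breaks outright. N9-C1 drops to a single bond, C3-C6 drops to a single bond, and C2-C3 rises to a double bond. The reactant is an open-chain molecule with a formal positive charge on N9 and a formal negative charge on C2. N9 has three carbon neighbours: C1, C2 and the methylene carbon of the acetoxymethyl group, whose other bond runs to the oxygen of the ester group. C1 is a methylene end doubly bonded to N9. C2 carries one hydrogen and is joined to the vinyl group made up of C3 and C6, with C6 as its methylene end. The product is an uncharged ring of five atoms. In it, N9 bears the acetoxymethyl group, C2 and C3 are the two alkene carbons, with C2 bonded to N9, and C1 and C6 are neighbouring methylene groups.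
Nothing was optimised in a solvent model: the gas-phase geometries are kept, and the energy in such a model is computed on them as they are; the zero of every barrier is the reactant at its lowest located minimum; one level serves throughout, B3LYP-D3(BJ)/def2-SVP, and the energies are electronic. From a conductor-like polarizable continuum model of acetonitrile to the SMD (solvation model based on density) continuum model of acetonitrile this step's barrier goes from 9.9 kcal/mol to 9.4 kcal/mol: the change of model shifts the barrier by -0.5 kcal/mol. With 169 steps of this class counted, the median of the shifts is -0.5 kcal/mol, and -0.6 kcal/mol to -0.3 kcal/mol is the span of eight in ten; this step belongs to those counted and lies within that span. Where a further step of this class comes in, its barrier in the conductor-like model of acetonitrile less 0.5 kcal/mol stands for the one in the SMD model of acetonitrile, the margin being 0.2 kcal/mol, the farthest that the span runs from its median; the margin tells how well the one model's barrier can stand in for the other's, nothing on either model's accuracy. For the step at hand, 9.9 kcal/mol less 0.5 kcal/mol gives 9.4 kcal/mol, the very value computed in the SMD model of acetonitrile, to the tenth; the barrier in the conductor-like model of acetonitrile, left as it is, lies 0.5 kcal/mol from the value computed in the SMD model of acetonitrile.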